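`C[O:9][C@@H:3](O)[CH:7]=[C:4](C)C`

Four atoms make up the ring in which everything happens at the saddle point: O9, C3, C7 and C4. In the starting material `C[O:9][C@@H:3](O)[CH:7]=[C:4](C)C` the methoxy oxygen O9 sits on C3, the carbon that also carries the hydroxyl group. C3 is joined to C7, and C7 is doubly bonded to C4, the carbon with the two methyl groups. In the product `C[O:9][C:4](C)(C)/[CH:7]=[CH:3]/O` the methoxy group has moved to the other end of this three-carbon unit. The bond C3-O9 breaks and the bond C4-O9 forms. C4-C7 drops to a single bond, and C3-C7 rises to a double bond. What comes out is an enol bearing a tertiary ether, and the whole change is drawn as a single step, `C[O:9][C@@H:3](O)[CH:7]=[C:4](C)C>>C[O:9][C:4](C)(C)/[CH:7]=[CH:3]/O`.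

As someone who makes compounds and only reads such results, I have plain questions. How high is the barrier for pushing a methoxy group across this four-atom ring? How does the number differ when another level is applied to the same optimised saddle point and minima? What does the dispersion term contribute?

A word on conventions comes before any energy: the level is B3LYP-D3(BJ)/def2-SVP in the gas phase and the energies are given in electronic energy, unless something else is named; a barrier is counted from the minimum at the reactant end of the path.

The shifts are the place to start. The dispersion term is one matter to look at, and at B3LYP-D3(BJ)/def2-SVP, in electronic energy, the D3(BJ) dispersion term moves the barrier, counted from the minimum at the reactant end of the path, by 0.6 kcal/mol, which counts as about the same. Next comes the third level, and here set against B3LYP-D3(BJ)/def2-SVP, ωB97M-V/def2-TZVP//B3LYP-D3(BJ)/def2-SVP raises the barrier, counted from the minimum at the reactant end of the path, by 5.8 kcal/mol, both in electronic energy in the gas phase.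

Now the barriers themselves. According to the calculation, the barrier in electronic energy above the minimum at the reactant end of the path in the gas phase, always with the saddle point and the minima on both sides as optimised at B3LYP-D3(BJ)/def2-SVP, comes to 56.5 kcal/mol at B3LYP-D3(BJ)/def2-SVP, 57.1 kcal/mol at B3LYP/def2-SVP and 62.3 kcal/mol at ωB97M-V/def2-TZVP.

The remaining matter is where the enol lies relative to the starting material. The geometry's own level gives a 4.2 kcal/mol reaction energy in electronic energy between the minima at the two ends of the path at B3LYP-D3(BJ)/def2-SVP in the gas phase. Leaving out the dispersion term yields a 4.9 kcal/mol reaction energy in electronic energy between the minima at the two ends of the path at B3LYP/def2-SVP//B3LYP-D3(BJ)/def2-SVP in the gas phase. The third level returns a 4.6 kcal/mol reaction energy in electronic energy between the minima at the two ends of the path at ωB97M-V/def2-TZVP//B3LYP-D3(BJ)/def2-SVP in the gas phase.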